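The ring on the left of `CO[C:4]1=[N:5][C@H:6](OC(F)(F)F)[CH2:7]1>>CO[C:4](/[N:5]=[CH:6]/OC(F)(F)F)=[CH2:7]` has four members. A methoxy group stands on C4 and a trifluoromethoxy group stands on C6, which also bears one hydrogen. C7 is a methylene carbon bonded to both C4 and C6. N5 is likewise bonded to both of those carbons, with a double bond to C4.

The step drawn here, read from left to right, is a four-electron ring opening of a 1-azetine.

Four bonds change as drawn: C7-C6 breaks, C7-C4 rises to a double bond, N5-C6 rises to a double bond, and C4-N5 drops to a single bond. Each oxygen group stays on its carbon, and C7 becomes a terminal methylene carbon in an open chain. How high is the saddle point between these two structures? How far does that figure move with the kind of energy, the level of theory and the medium? And where does the step end?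

The height comes first. What follows is electronic energy at ωB97M-V/def2-TZVP on geometries from B3LYP-D3(BJ)/def2-SVP in the gas phase wherever nothing else is named, with each barrier counted from the reactant at its lowest located minimum. For the bare height, the calculation finds a barrier in electronic energy above the reactant at its lowest located minimum at ωB97M-V/def2-TZVP//B3LYP-D3(BJ)/def2-SVP in the gas phase that comes to 33.8 kcal/mol.

Does the figure move once the vibrations enter? With zero-point energy included, the step has a barrier in electronic energy with zero-point energy above the reactant at its lowest located minimum at ωB97M-V/def2-TZVP//B3LYP-D3(BJ)/def2-SVP in the gas phase that comes to 32.1 kcal/mol. Enthalpy comes next, with a barrier in enthalpy above the reactant at its lowest located minimum at ωB97M-V/def2-TZVP//B3LYP-D3(BJ)/def2-SVP in the gas phase that comes to 32.0 kcal/mol. The free energy then gives a barrier in free energy (harmonic, 1 atm) above the reactant at its lowest located minimum at ωB97M-V/def2-TZVP//B3LYP-D3(BJ)/def2-SVP in the gas phase that comes to 32.6 kcal/mol. With the low modes treated after Grimme, the same step carries a barrier in free energy (low modes after Grimme, 1 atm) above the reactant at its lowest located minimum at ωB97M-V/def2-TZVP//B3LYP-D3(BJ)/def2-SVP in the gas phase that comes to 32.3 kcal/mol.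

What does the choice of reference concentration do? A standard state is the reference concentration of each dissolved species to which a free energy is referred. On the molar standard state, the harmonic treatment gives a barrier in free energy (harmonic, 1 M) above the reactant at its lowest located minimum at ωB97M-V/def2-TZVP//B3LYP-D3(BJ)/def2-SVP in the gas phase that comes to 32.6 kcal/mol. The low-mode treatment on that same standard state gives a barrier in free energy (low modes after Grimme, 1 M) above the reactant at its lowest located minimum at ωB97M-V/def2-TZVP//B3LYP-D3(BJ)/def2-SVP in the gas phase that comes to 32.3 kcal/mol.

What happens when the geometries stay fixed and the method of the energy changes? On the geometries optimised at B3LYP-D3(BJ)/def2-SVP, the saddle point's and those of the minima on both sides, the barrier in electronic energy above the reactant at its lowest located minimum in the gas phase comes to 29.2 kcal/mol at B3LYP-D3(BJ)/def2-SVP, 29.9 kcal/mol at B3LYP-D3(BJ)/6-31G(d), 32.3 kcal/mol at PBE0-D3(BJ)/def2-SVP, 32.5 kcal/mol at PBE0-D3(BJ)/def2-TZVP and 33.8 kcal/mol at ωB97M-V/def2-TZVP. Taking the geometry's own level as the reference, in electronic energy in the gas phase, the change from B3LYP-D3(BJ)/def2-SVP to B3LYP-D3(BJ)/6-31G(d)//B3LYP-D3(BJ)/def2-SVP moves the barrier, counted from the reactant at its lowest located minimum, by 0.6 kcal/mol, which counts as about the same. A change of functional enters next: in electronic energy in the gas phase, the change from B3LYP-D3(BJ)/def2-SVP to PBE0-D3(BJ)/def2-SVP//B3LYP-D3(BJ)/def2-SVP raises the barrier, counted from the reactant at its lowest located minimum, by 3.1 kcal/mol. With the basis set changed as well, in electronic energy in the gas phase, the change from B3LYP-D3(BJ)/def2-SVP to PBE0-D3(BJ)/def2-TZVP//B3LYP-D3(BJ)/def2-SVP raises the barrier, counted from the reactant at its lowest located minimum, by 3.2 kcal/mol.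

What does a continuum around the molecule do to the height? In the first case, going from the gas phase to a conductor-like polarizable continuum model of acetonitrile at B3LYP-D3(BJ)/def2-SVP, in electronic energy, raises the barrier, counted from the reactant at its lowest located minimum, by 1.9 kcal/mol. For a second continuum, going from the gas phase to the SMD (solvation model based on density) continuum model of acetonitrile at B3LYP-D3(BJ)/def2-SVP, in electronic energy, raises the barrier, counted from the reactant at its lowest located minimum, by 3.0 kcal/mol. A third case completes the set: going from the gas phase to the SMD (solvation model based on density) continuum model of toluene at B3LYP-D3(BJ)/def2-SVP, in electronic energy, raises the barrier, counted from the reactant at its lowest located minimum, by 1.7 kcal/mol.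

Where does the step lead?

The step has a 0.0 kcal/mol reaction energy in electronic energy between the minima at the two ends of the path at B3LYP-D3(BJ)/def2-SVP in the gas phase.

The path closes with a 4.7 kcal/mol reaction energy in electronic energy between the minima at the two ends of the path at ωB97M-V/def2-TZVP//B3LYP-D3(BJ)/def2-SVP in the gas phase.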